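Student: What does this step do to its atoms, and how far does its barrier depend on the kind of calculation behind it?

Tutor: Start with the groups on the reacting atoms in the drawing: `CS[C:8](=[S:2])[O:5][c:9]1ccccc1-c1cccc(C#N)c1>>CS[C:8]([S:2][c:9]1ccccc1-c1cccc(C#N)c1)=[O:5]`. The step drawn here, read from left to right, is a 1,3 shift of an aryl group from oxygen to sulfur in O-aryl thiono compounds.

In the reactant, C8 has three neighbours: a methylsulfanyl group, S2 held by a double bond, and O5 held by a single bond. S2 has C8 as its one neighbour. O5 links C8 to C9, a carbon of a benzene ring. The ring atom next to C9 carries a second benzene ring through a single bond between the two rings, and this second ring bears a cyano group meta to that link. The atoms O5, C8 and S2 make up a three-atom chain, with C9 attached at its oxygen end.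

In the product, C9 bears S2 in place of O5: C9-S2 forms and C9-O5 breaks. O5-C8 rises to a double bond, which leaves O5 with C8 as its one neighbour. C8-S2 drops to a single bond, and S2 now links C8 to C9.

The geometries come from B3LYP-D3(BJ)/def2-SVP; the barriers, electronic energies in the gas phase, count from the reactant at its lowest located minimum. From B3LYP-D3(BJ)/def2-SVP to ωB97M-V/def2-TZVP this step's barrier goes from 40.1 kcal/mol to 42.1 kcal/mol: by +2.0 kcal/mol. Computed alike, 253 steps of its class show a median move of +1.6 kcal/mol; between +1.0 kcal/mol and +2.2 kcal/mol fall eight of ten moves: this step lies inside that span. For a next step computed alike expect the barrier at ωB97M-V/def2-TZVP within 0.6 kcal/mol of its barrier at B3LYP-D3(BJ)/def2-SVP plus the class's median: of the steps counted, eight of ten or more bear that out. By themselves this step's two barriers differ by 2.0 kcal/mol; the sum comes to 41.7 kcal/mol with the median, 0.4 kcal/mol away: within the allowance. The 253 steps counted include this step.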